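`C[S@:9]([CH2:4][C:8](C=O)=[CH2:3])=[O:1]>>C[S:9][O:1][CH2:3][C:8](C=O)=[CH2:4]`

`C[S@:9]([CH2:4][C:8](C(F)F)=[CH2:3])=[O:1]>>C[S:9][O:1][CH2:3][C:8](C(F)F)=[CH2:4]`

As drawn, from left to right, either reaction is a [2,3]-sigmatropic rearrangement of an allylic sulfoxide or selenoxide (the Mislow-Evans type).

The single change between the two structures is the group on C8: a formyl group in the formyl member, a difluoromethyl group in the difluoromethyl member. Each reactant is an allylic methyl sulfoxide: S9 carries a methyl group and O1, and is joined through the methylene carbon C4 to C8, which is double-bonded to the terminal methylene carbon C3. In both members, the same step forms C3-O1 and breaks C4-S9, and the reacting atoms form a ring of five atoms at the transition state. C3-C8 drops to a single bond, C8-C4 rises to a double bond, and S9-O1 drops to a single bond. The varied group thus sits on the middle atom of the allyl unit: no bond to C8 forms or breaks as drawn, while its neighbours C3 and C4 each gain or lose one. Each product is an allylic methyl sulfenate ester in which O1 links S9 to C3, and the group stays on C8.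

The level B3LYP-D3(BJ)/def2-SVP and the gas phase apply to every barrier here; at 1.0 kcal/mol or less a gap counts as too close to call; the geometries come from B3LYP-D3(BJ)/def2-SVP for both kinds of energy, the harmonic frequencies from the same level; the zero of both barriers is the reactant at its lowest located minimum; the zero-point-corrected energy is the electronic energy plus the zero-point energy of the harmonic vibrations. In electronic energy the calculation gives 13.2 kcal/mol for the formyl member and 14.6 kcal/mol for the difluoromethyl member: the two lie 1.4 kcal/mol apart, and the formyl member has the lower barrier. The formyl member comes to a barrier of 12.5 kcal/mol in the zero-point-corrected energy, the difluoromethyl member to one of 13.7 kcal/mol; between the two lies a gap of 1.2 kcal/mol, the formyl member being the lower. Going from electronic energy to the zero-point-corrected energy, the barrier of the formyl member moves by -0.7 kcal/mol, that of the difluoromethyl member by -0.9 kcal/mol; the gap between the two, counted as the difluoromethyl member's barrier less the formyl member's, changes from +1.4 kcal/mol to +1.2 kcal/mol, by 0.2 kcal/mol. For the 131 pairs counted in this class, which 119 reactions make up, 0.7 kcal/mol is the median size of a barrier's move and 0.1 kcal/mol that of a gap's; eight of ten gaps move by 0.2 kcal/mol or less; of the 76 pairs with a called gap in electronic energy the order is the same in the zero-point-corrected energy for 74, the other way round for none and too close to call for 2; this pair is one of those counted. With a further pair of the class in view, the gap in electronic energy stands for the gap in the zero-point-corrected energy, give or take 0.2 kcal/mol in eight cases of ten; the barriers themselves move at least twice as far: 0.7 kcal/mol in the median against 0.1 kcal/mol; how true the harmonic treatment is lies outside these numbers. With 0.2 kcal/mol, the move of this pair's gap lies within the allowance of 0.2 kcal/mol; the pair's order holds: the formyl member has the lower barrier in electronic energy and in the zero-point-corrected energy.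

How often such an estimate holds was counted on some computed cases of the class; for further cases it may hold less often.

The def2-SVP basis is too small for the bonds of oxidised sulfur. On the same geometries the more reliable ωB97M-V/def2-TZVP gives electronic barriers of 24.2 kcal/mol for the formyl member and 26.9 kcal/mol for the difluoromethyl member.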